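`C[CH:1]([OH:3])[CH:5]=[C:7]=N`

Note to self: read the drawing before touching any energy. C1 carries a methyl group, one hydrogen and the hydroxyl O3; its neighbour C5 carries one hydrogen and opens a cumulated chain that runs through C7 to a nitrogen bearing one hydrogen: `C[CH:1]([OH:3])[CH:5]=[C:7]=N>>[H]/N=[C:7]([OH:3])/[CH:5]=[CH:1]/C`. The steps classed with this one are steps that start from one molecule, taken from two public data sets and computed anew; they share one pattern of bonds with it: a carbon-oxygen bond forms, a carbon-oxygen bond breaks, a carbon-carbon single bond becomes a double bond and a carbon-carbon double bond becomes a single bond. The sorting looks at the changing bonds and at which of them share an atom, at nothing beyond in the molecule; the members hold up to 10 non-hydrogen atoms. The reactant `C[CH:1]([OH:3])[CH:5]=[C:7]=N` is one open chain: the methyl carbon, C1, C5, C7, then nitrogen. C7 starts out with two double bonds, one to C5 and one to nitrogen, and it bears neither hydrogen nor oxygen. O3 is bonded to C1 and carries its own hydrogen. Both sides hold the same atoms, one molecule going to one molecule. At the oxygen, O3-C7 forms and C1-O3 breaks. Along the carbon chain, C5-C7 drops to a single bond and C1-C5 rises to a double bond. At the saddle point the reacting atoms C1, C5, C7 and O3 form a ring of four atoms. In the product `[H]/N=[C:7]([OH:3])/[CH:5]=[CH:1]/C`, C7 bears the hydroxyl O3 beside its double bond to nitrogen, and C1 bears the methyl group, one hydrogen and the new double bond to C5, drawn with C7 and the methyl group on opposite sides. Geometries from B3LYP-D3(BJ)/def2-SVP; on them electronic energies in the gas phase, barriers from the minimum at the reactant end of the path. At B3LYP-D3(BJ)/def2-SVP this step's barrier is 51.7 kcal/mol, at ωB97M-V/def2-TZVP 54.2 kcal/mol: a move by +2.5 kcal/mol. Of its class 302 steps are computed alike: for them that move has a median of +0.7 kcal/mol, and eight of ten lie between -1.5 kcal/mol and +4.4 kcal/mol: this step lies inside that span. A median move of +0.7 kcal/mol is less than the scatter around it: the allowance counts for more than the median; what carries over to a next step computed alike is the barrier at B3LYP-D3(BJ)/def2-SVP plus the class's median, with an allowance of 3.7 kcal/mol, as an estimate of the barrier at ωB97M-V/def2-TZVP: it held in eight of ten or more of these steps. Left as it stands, this step's 51.7 kcal/mol at B3LYP-D3(BJ)/def2-SVP lies 2.5 kcal/mol from its barrier at ωB97M-V/def2-TZVP; once the median is added the distance is 1.8 kcal/mol (the sum: 52.4 kcal/mol): within the allowance. This step belongs to the 302 steps counted.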